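`C[C@H:3]1[CH:4]=[C:6](c2ccccc2F)[CH2:5][S:2]1(=O)=O`

Notes on one step, starting from the drawing. Sulfur S2 carries two oxo oxygens and stands between two carbons: C3, a stereocentre bearing a methyl group and one hydrogen, and C5, a methylene. Next to C5 is C6, which bears an ortho-fluorophenyl group. Next to C3 is C4, with one hydrogen, and C4 and C6 share a double bond. The reaction as drawn is `C[C@H:3]1[CH:4]=[C:6](c2ccccc2F)[CH2:5][S:2]1(=O)=O>>C/[CH:3]=[CH:4]\[C:6](c1ccccc1F)=[CH2:5].O=[S:2]=O`. As drawn, from left to right, this step is a cheletropic loss of sulfur dioxide from a 3-sulfolene to a diene.

The left side is one neutral molecule, `C[C@H:3]1[CH:4]=[C:6](c2ccccc2F)[CH2:5][S:2]1(=O)=O`, a five-membered ring of four carbons and one sulfur. The right side is two separate molecules. One is the diene `[CH2:5]=[C:6](/[CH:4]=[CH:3]\C)c1ccccc1F`, an open chain running C3, C4, C6, C5, with the methyl group at its C3 end and a methylene end at C5. The other is `O=[S:2]=O`, which is S2 with its two oxygens and no carbon attached. On the way across, C3-S2 breaks and C5-S2 breaks. Those are the two bonds lost, and no new connection between atoms forms anywhere. What is new on the product side is the placing of the double bonds: C3-C4 rises to a double bond, C6-C5 rises to a double bond, and C4-C6 drops to a single bond. C3 ends up as a doubly bonded carbon, no stereocentre any more, and the new double bond is drawn cis, with the methyl group and C6 on one side.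

Only the level of the energy changes: the geometries are those of B3LYP-D3(BJ)/def2-SVP; the comparison is of electronic energies in the gas phase; by reaction energy is meant the difference between the separate, relaxed molecules of the two sides. From B3LYP/def2-SVP to B3LYP-D3(BJ)/def2-SVP this step's reaction energy goes from 6.7 kcal/mol to 12.7 kcal/mol; that is a shift of +6.0 kcal/mol. For this class (493 counted steps), the median shift is +7.6 kcal/mol, with eight of ten between +6.3 kcal/mol and +10.1 kcal/mol; this step, one of those counted, lies under that span. With a further step of this class in hand, the estimate of the reaction energy at B3LYP-D3(BJ)/def2-SVP is the value at B3LYP/def2-SVP plus 7.6 kcal/mol, usually to within 2.5 kcal/mol, that span's farthest reach from its median; it is the shift's spread that the margin measures: how near either level comes to the true value is another matter. Applied to this step, the rule turns 6.7 kcal/mol into 14.3 kcal/mol (plus 7.6 kcal/mol), where B3LYP-D3(BJ)/def2-SVP gives 12.7 kcal/mol, a gap of 1.6 kcal/mol, inside the margin; since the margin is the span's longer side, a step beyond the end nearer the median can still lie inside it.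

How often such an estimate holds was counted on some computed cases of the class; for further cases it may hold less often.

B3LYP-D3(BJ)/def2-SVP puts this step's reaction energy too low: on the same geometries ωB97M-V/def2-TZVP gives +21.1 kcal/mol.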